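In `Fc1ccccc1[C:1]#[N+:9][S-:5].C[C:2]#[C:8]C(F)(F)F>>C[c:2]1[c:1](-c2ccccc2F)[n:9][s:5][c:8]1C(F)(F)F`, the bonds that have to be made are C1-C2 and S5-C8, and no connection between two atoms is severed outright. As drawn, from left to right, this step is a 1,3-dipolar cycloaddition of a nitrile sulfide to an alkyne. The left side holds two molecules. The nitrile sulfide is a chain of three atoms, C1, N9 and S5. C1 is joined to N9 by a triple bond, and N9, with a formal positive charge, is singly bonded to S5, which has a formal negative charge. C1 also bears a phenyl ring with a fluorine atom on the ring carbon next to the point of attachment, whereas S5 and N9 carry no substituent. The alkyne is a chain of four carbons whose central atoms, C2 and C8, are joined by a triple bond; C2 carries a methyl group and C8 a trifluoromethyl group. The two ends of the three-atom chain are the atoms that bond to the alkyne: C1 to C2 and S5 to C8. The right side holds one molecule with no formal charges, an isothiazole, whose five-membered ring consists of C1, C2, C8, S5 and N9. In this ring, C1 stands next to N9, and C2 next to C8. The methyl-bearing C2 lies between C1 and C8, and the trifluoromethyl-bearing C8 is bonded to S5. All energies are electronic energies in the gas phase; by reaction energy is meant the difference between the separate, relaxed molecules of the two sides; one set of geometries, optimised at B3LYP-D3(BJ)/def2-SVP, serves both levels. The reaction energy of this step is -78.9 kcal/mol at B3LYP-D3(BJ)/def2-SVP, -86.9 kcal/mol at ωB97M-V/def2-TZVP; that is a shift of -8.0 kcal/mol. Among the 396 steps counted for this class, shifts run from -8.3 kcal/mol to -4.7 kcal/mol in eight cases of ten, with a median of -6.5 kcal/mol; among those counted, this step lies inside that span. For a further step in this class, the reaction energy at ωB97M-V/def2-TZVP is estimated as the one at B3LYP-D3(BJ)/def2-SVP less 6.5 kcal/mol, give or take 1.8 kcal/mol, as far as that span reaches from the median; that margin is on the change of level alone. Worked on this step, -78.9 kcal/mol less 6.5 kcal/mol makes -85.4 kcal/mol, where ωB97M-V/def2-TZVP gives -86.9 kcal/mol; the difference, 1.5 kcal/mol, is inside the margin.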